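`COC(=O)[C:2]1=[CH:5][CH:7]=[CH:8][CH2:1][S:3]1>>COC(=O)[C:2](/[CH:5]=[CH:7]\[CH:8]=[CH2:1])=[S:3]`

`O=C(C(F)(F)F)[C:2]1=[CH:5][CH:7]=[CH:8][CH2:1][S:3]1>>O=C(C(F)(F)F)[C:2](/[CH:5]=[CH:7]\[CH:8]=[CH2:1])=[S:3]`

Each of the two reactions drawn here, read from left to right, is a six-electron ring opening of a 2H-thiopyran, in which the bond from sulfur to the saturated ring carbon breaks, to an open-chain thiocarbonyl compound with a cis middle double bond.

The single change between the two structures is the group on C2. The methoxycarbonyl member carries an ester group at that position, and the trifluoroacetyl member carries a carbonyl group bearing a trifluoromethyl group. In both members a carbonyl carbon is bonded directly to C2, and the structures differ only beyond that carbon, where a methoxy group stands in one and a trifluoromethyl group in the other. Each reactant is a six-membered ring of one sulfur and five carbons, with two double bonds and one saturated carbon. Going round the ring, the atoms run S3, C2, C5, C7, C8, C1 and back to S3. In both reactions S3-C1 breaks, the ring opens, and no bond forms between atoms that were unbonded. S3-C2 rises to a double bond, C1-C8 rises to a double bond and C7-C5 rises to a double bond. C8-C7 drops to a single bond and C5-C2 drops to a single bond. The varied group sits on C2, next to S3, one end of the breaking bond, and C2 is itself an end of two bonds that change order. In each product C2 is the thiocarbonyl carbon, still bearing the varied group, and the chain ends in a methylene at C1.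

The numbers compared are electronic energies in the gas phase; the two barriers have the same kind of zero: the reactant at its lowest located minimum; at 1.0 kcal/mol or less a gap counts as too close to call; the energies at both levels rest on the geometries optimised at B3LYP-D3(BJ)/def2-SVP.

The methoxycarbonyl member comes to a barrier of 34.7 kcal/mol at M06-2X/def2-TZVP, the trifluoroacetyl member to one of 33.8 kcal/mol, a gap of 0.9 kcal/mol: too close to call.

At ωB97M-V/def2-TZVP the calculation gives 35.8 kcal/mol for the methoxycarbonyl member and 34.6 kcal/mol for the trifluoroacetyl member: the trifluoroacetyl member has the lower barrier, by 1.2 kcal/mol.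

The methoxycarbonyl member's barrier moves by +1.1 kcal/mol from M06-2X/def2-TZVP to ωB97M-V/def2-TZVP, the trifluoroacetyl member's by +0.8 kcal/mol; the gap between the two, counted as the trifluoroacetyl member's barrier less the methoxycarbonyl member's, changes from -0.9 kcal/mol to -1.2 kcal/mol, by 0.3 kcal/mol.

With 263 pairs of 242 reactions of this class counted, a single barrier moves by a median of 1.2 kcal/mol, the gap of a pair by a median of 0.2 kcal/mol, signs left aside; eight of ten gaps stay within 0.4 kcal/mol; among the 154 pairs with a called gap at M06-2X/def2-TZVP the order is the same at ωB97M-V/def2-TZVP for 148, the other way round for none and too close to call for 6; this pair is among those counted.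

With a further pair of the class in view, the gap at ωB97M-V/def2-TZVP is estimated as the gap at M06-2X/def2-TZVP, plus or minus 0.4 kcal/mol in eight cases of ten; a barrier by itself moves by 1.2 kcal/mol in the median, at least twice as far as a gap (0.2 kcal/mol); these numbers leave aside how near either level comes to the truth.

With 0.3 kcal/mol, the move of this pair's gap lies within the allowance of 0.4 kcal/mol; the order of the two is too close to call at M06-2X/def2-TZVP and called at ωB97M-V/def2-TZVP, with the trifluoroacetyl member the lower.

How often such an estimate holds was counted on some computed cases of the class; for further cases it may hold less often.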